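Bonds to make and break, read off `[H]/N=[CH:8]/[N:1](C)/[CH:5]=[CH:6]/O>>[H]/N=[CH:8]/[CH:6](O)/[CH:5]=[N:1]/C`: C8-C6 forms and N1-C8 breaks. A carbon-carbon bond forms, a carbon-nitrogen bond breaks, a carbon-nitrogen single bond becomes a double bond and a carbon-carbon double bond becomes a single bond: this pattern the step shares with the other members of its class, steps that start from one molecule, all from two public data sets, all recomputed at one level. The sorting looks at the changing bonds and at which of them share an atom, at nothing beyond in the molecule; the members hold up to 10 non-hydrogen atoms.

My notes on the drawing: the reactant `[H]/N=[CH:8]/[N:1](C)/[CH:5]=[CH:6]/O` is an open chain of seven non-hydrogen atoms, neutral as drawn. N1 is a tertiary nitrogen, and its three carbons are the methyl group, C5 and C8. C8 bears one hydrogen and a double bond to a terminal nitrogen, which carries a hydrogen of its own, so an imine unit hangs on N1. C5 and C6 share a double bond and each bears one hydrogen. C5 holds N1 and C6 holds the hydroxyl group, so this end of the molecule is an enol with the amine nitrogen on its other carbon. The new bond C8-C6 joins the imine carbon to the enol carbon that bears the oxygen, while C8 is lost from N1. At the saddle point N1, C5, C6 and C8 form a ring of four atoms. In the same step N1-C5 rises to a double bond and C5-C6 drops to a single bond. New in the product `[H]/N=[CH:8]/[CH:6](O)/[CH:5]=[N:1]/C`, an isomer of the reactant: C6 now bears C8, C5, the hydroxyl group and one hydrogen, all by single bonds, and N1 bears the methyl group and a double bond to C5, which makes a second imine unit on C6.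

B3LYP-D3(BJ)/def2-SVP for energies, geometries and harmonic frequencies alike, an ideal gas at 298.15 K and 1 atm; in this class one molecule passes through the saddle point, and barriers count from the minimum at the reactant end of the path. To the electronic barrier are added the changes in zero-point energy and thermal enthalpy and the entropy term, which is minus the temperature times the change in entropy. This step has an electronic barrier of 62.5 kcal/mol; in free energy it stands at 61.2 kcal/mol: a correction of -1.3 kcal/mol. -1.7 kcal/mol is the median correction over 194 of the class's steps, and -3.4 kcal/mol to -0.6 kcal/mol holds four in five of them; the step told here lies inside that range. To estimate a further step of this class, take 1.7 kcal/mol off its electronic barrier and expect to be within 1.7 kcal/mol, as for at least four in five counted steps. The rule's answer for this step is 60.8 kcal/mol, the calculated barrier 61.2 kcal/mol; they part by 0.4 kcal/mol: inside the margin.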